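The question asks what "the barrier" of the step below is, given that one saddle point can be quoted as several different numbers.

In `N#C[C:3]#[N+:7][O-:1]`, C3 carries a cyano group and is joined by a triple bond to N7, which bears the formal positive charge, while O1 on N7 bears the formal negative charge. In `CS[C:5]1=[CH:9]C(=O)C=CC1=O`, C5 carries a methylthio group, C9 carries one hydrogen, and a double bond joins the two; each of them stands next to a carbonyl carbon. This second molecule is a six-membered ring with two carbonyl groups. The step as drawn is `N#C[C:3]#[N+:7][O-:1].CS[C:5]1=[CH:9]C(=O)C=CC1=O>>CS[C@@:5]12C(=O)C=CC(=O)[C@@H:9]1[O:1][N:7]=[C:3]2C#N`. Across the arrow, C3-C5 forms and O1-C9 forms, so C3, N7, O1, C9 and C5 close a ring of five atoms. C5-C9 drops to a single bond, and C3-N7 is drawn as a double bond in the product.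

The step drawn here, read from left to right, is a 1,3-dipolar cycloaddition of a nitrile oxide to an alkene.

Three questions are open. How high does the saddle point stand over the separated molecules? How far does that height move from one kind of energy to the next? What does the choice of standard state do to a free energy?

For the answer, unless the sentence names something else, read every energy as electronic energy at ωB97M-V/def2-TZVP on geometries from B3LYP-D3(BJ)/def2-SVP in the gas phase and every barrier as measured from the separated molecules. The bare electronic energy comes first, and the calculation finds a 17.7 kcal/mol barrier above the separated molecules, in electronic energy at ωB97M-V/def2-TZVP//B3LYP-D3(BJ)/def2-SVP in the gas phase.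

What does the zero-point term do? With it, the step has a 17.4 kcal/mol barrier above the separated molecules, in electronic energy with zero-point energy at ωB97M-V/def2-TZVP//B3LYP-D3(BJ)/def2-SVP in the gas phase.

And the enthalpy? The same saddle point stands at a 17.1 kcal/mol barrier above the separated molecules, in enthalpy at ωB97M-V/def2-TZVP//B3LYP-D3(BJ)/def2-SVP in the gas phase.

The next kind is free energy, where the harmonic treatment yields a 28.8 kcal/mol barrier above the separated molecules, in free energy (harmonic, 1 atm) at ωB97M-V/def2-TZVP//B3LYP-D3(BJ)/def2-SVP in the gas phase.

What happens when the low modes are treated separately? The saddle point then has a 29.6 kcal/mol barrier above the separated molecules, in free energy (low modes after Grimme, 1 atm) at ωB97M-V/def2-TZVP//B3LYP-D3(BJ)/def2-SVP in the gas phase.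

The standard state of a free energy for dissolved molecules is the fixed reference concentration of each species at which that free energy is quoted. At that standard state, the harmonic treatment yields a 26.9 kcal/mol barrier above the separated molecules, in free energy (harmonic, 1 M) at ωB97M-V/def2-TZVP//B3LYP-D3(BJ)/def2-SVP in the gas phase. The treatment of the low modes, at the same standard state, yields a 27.7 kcal/mol barrier above the separated molecules, in free energy (low modes after Grimme, 1 M) at ωB97M-V/def2-TZVP//B3LYP-D3(BJ)/def2-SVP in the gas phase.

Where does the step lead?

The step has a reaction energy that comes to -31.6 kcal/mol between the minima at the two ends of the path, in electronic energy at ωB97M-V/def2-TZVP//B3LYP-D3(BJ)/def2-SVP in the gas phase.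

It also shows a reaction energy that comes to -18.6 kcal/mol between the minima at the two ends of the path, in electronic energy at B3LYP-D3(BJ)/def2-SVP in the gas phase.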